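`Clc1ccccc1[C:7]#[N+:3][O-:9].C[C:4]1=[CH:8]C1`

The ring in which the bonds change has five atoms: C7, N3 and O9 of one molecule, C4 and C8 of the other. The reaction as drawn is `Clc1ccccc1[C:7]#[N+:3][O-:9].C[C:4]1=[CH:8]C1>>C[C@@:4]12C[C@@H:8]1[C:7](c1ccccc1Cl)=[N:3][O:9]2`. One molecule is the nitrile oxide `[O-][N+]#Cc1ccccc1Cl`, labelled `Clc1ccccc1[C:7]#[N+:3][O-:9]`. Its reacting chain runs from C7 through N3 to O9: a triple bond joins C7 and N3, a single bond joins N3 and O9, N3 carries a formal positive charge and O9 a formal negative charge. C7 also bears a benzene ring, and the ring carbon next to the one attached to C7 carries a chlorine atom; this ortho-chlorophenyl group has no other substituent. The other molecule is methylcyclopropene, `CC1=CC1`, labelled `C[C:4]1=[CH:8]C1`. It is a three-membered carbon ring in which a double bond joins C4 and C8, while the third ring atom is a methylene group bonded to both. C4 bears a methyl group and C8 bears one hydrogen atom. Two bonds form: C7-C8 joins the nitrile oxide carbon to the hydrogen-bearing alkene carbon, and O9-C4 joins the oxygen to the methyl-bearing alkene carbon. In the same step, C7-N3 drops to a double bond and C8-C4 drops to a single bond. The product is `C[C@@]12C[C@@H]1C(c1ccccc1Cl)=NO2`, labelled `C[C@@:4]12C[C@@H:8]1[C:7](c1ccccc1Cl)=[N:3][O:9]2`. It is bicyclic: a five-membered ring with neighbouring nitrogen and oxygen atoms shares one carbon-carbon bond with a three-membered carbon ring. The methyl group remains on C4, which now also carries O9. The hydrogen atom remains on C8, and the methylene group still bridges C4 and C8. The ortho-chlorophenyl group remains on C7, which now carries C8 as well. As drawn, C4 and C8 are stereocentres in the product. This reaction's class has a card, which rests on 54 reactions of our own computing; each is, as drawn, a 1,3-dipolar cycloaddition of a nitrile oxide to an alkene, and has a path that joins its two ends; all of them pair a nitrile oxide with a cyclopropene. Energies are electronic energies at ωB97M-V/def2-TZVP//B3LYP-D3(BJ)/def2-SVP in the gas phase; a barrier counts from the separated molecules. Eight of ten barriers of the card lie between 8.6 kcal/mol and 12.7 kcal/mol; the median is 9.7 kcal/mol. The card's test on itself: each member is left out in turn and given the median of the others; the mean absolute error is 1.4 kcal/mol, and 70% of the estimates lie within two kcal/mol. This reaction's own estimate, made without it, is 9.7 kcal/mol. The barrier from the calculation itself is 10.0 kcal/mol. That lies inside the span of the card's middle eight tenths. The estimate missed by 0.3 kcal/mol, too low; that is smaller than the card's mean error of 1.4 kcal/mol. At the saddle point, for C7-C8 eight of ten of the card's reactions have 2.26 Å to 2.31 Å, the card estimates 2.28 Å, and the calculation gives 2.27 Å; for O9-C4 eight of ten of the card's reactions have 2.35 Å to 2.52 Å, the card estimates 2.43 Å, and the calculation gives 2.44 Å. As judged by how far its bonds have changed, the saddle point is early.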